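`CC(C)/[CH:2]=[S+:4]/[O-:8].C/[CH:3]=[CH:7]/c1ccco1>>CC(C)[C@@H:2]1[S:4][O:8][C@@H:7](c2ccco2)[C@@H:3]1C`

`CC(C)/[CH:2]=[S+:4]/[O-:8].C/[CH:3]=[CH:7]/C(F)(F)F>>CC(C)[C@H:2]1[S:4][O:8][C@H:7](C(F)(F)F)[C@H:3]1C`

Taken from left to right as drawn, the one reaction is a 1,3-dipolar cycloaddition of a sulfine (a thiocarbonyl oxide) to an alkene and so is the other.

Single change between the two structures: the group on C7 of the alkene, a 2-furyl group in the 2-furyl member and a trifluoromethyl group in the trifluoromethyl member. Left-hand side, both members: two separate molecules. One is the same sulfine in each, with an isopropyl group on C2, a double bond from C2 to S4, and O8 on S4; S4 carries a formal positive charge, O8 a formal negative one. The other is the alkene, with the double bond between C3 and C7 and a methyl group on C3. Right-hand side, both members: one neutral molecule built around a ring of five atoms, running C2, S4, O8, C7, C3 and back to C2. New bonds, the same in both: C2-C3 forms and O8-C7 forms. C2-S4 drops to a single bond, and C3-C7 drops to a single bond. The formal charges on S4 and O8 are gone. Placement of the changed group: directly on C7, on both sides. C7 is an alkene carbon on the left. On the right it is a ring carbon bonded to O8 and C3, so the group stands on an atom whose bonds change.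

Two reaction energies within 1.0 kcal/mol of each other are too close to call; otherwise the more negative one is named as the lower; for both members the reaction energy is taken between the separate, relaxed molecules of the two sides, right-hand side less left-hand side; what is compared throughout is the electronic reaction energy at B3LYP-D3(BJ)/def2-SVP; the same structures, those optimised in the gas phase, are used in both media.

In the gas phase the 2-furyl member shows a reaction energy of -38.5 kcal/mol, the trifluoromethyl member one of -42.7 kcal/mol: a difference of 4.2 kcal/mol, and the trifluoromethyl member lies lower.

In a conductor-like polarizable continuum model of toluene, -36.7 kcal/mol is computed as the reaction energy of the 2-furyl member, -40.9 kcal/mol as that of the trifluoromethyl member; the two differ by 4.2 kcal/mol, with the trifluoromethyl member the lower.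

Subtracting the 2-furyl member's reaction energy from the trifluoromethyl member's gives the energy of a formal exchange: the trifluoromethyl member's reaction forwards, the 2-furyl member's backwards.

The step from the gas phase to the conductor-like model of toluene changes the reaction energy of the 2-furyl member by +1.8 kcal/mol and that of the trifluoromethyl member by +1.8 kcal/mol: the difference stays at -4.2 kcal/mol, the same to the tenth.

For 480 pairs from 376 reactions of the class, one reaction energy shifts by 1.8 kcal/mol and a pair's difference by 0.3 kcal/mol (median sizes); in eight pairs out of ten the difference changes by 0.5 kcal/mol at most; of 374 pairs with a lower member in the gas phase, that member is still the lower in the conductor-like model of toluene in 364, the other one in none, and the call is too close in 10; that count includes this pair.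

In the case of one more pair from this class, take the difference in the conductor-like model of toluene to be its value in the gas phase: within 0.5 kcal/mol of that value eight times out of ten; in 364 of the 374 ranked pairs the lower member stays the same; for a single reaction energy the median shift is 1.8 kcal/mol, two times the difference's 0.3 kcal/mol or more; agreement between the two settings is counted; the accuracy of the continuum model is a separate matter.

The rule holds exactly here: the difference is the same to the tenth at both settings; the trifluoromethyl member stays the lower member, in the gas phase and in the conductor-like model of toluene.

How often such an estimate holds was counted on some computed cases of the class; for further cases it may hold less often.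

Oxidised sulfur needs a larger basis than def2-SVP. B3LYP-D3(BJ)/def2-SVP puts the gas-phase reaction energies too low: on the same geometries ωB97M-V/def2-TZVP gives -32.0 kcal/mol for the 2-furyl member and -33.4 kcal/mol for the trifluoromethyl member.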